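Start from the drawing: `CC(=O)c1ccc([B:6](C)[CH2:5][C:8]#[N:7])cc1>>CC(=O)c1ccc([B:6](C)[N:7]=[C:8]=[CH2:5])cc1`. On the left, B6 carries a methyl group, an aryl ring with a para acetyl group, and the methylene C5. C5 is bonded to C8, the carbon of the cyano group, which ends in N7. On the right, B6 is bonded to N7, and C5 is a methylene end doubly bonded to C8. So B6-N7 forms and B6-C5 breaks. C5-C8 rises to a double bond, and the C8-N7 triple bond drops to a double bond.

As drawn, from left to right, this step is a 1,3 shift of boron from carbon to nitrogen in alpha-boryl nitriles.

The forecaster pictured boron momentarily bonded to both C5 and N7. It reasoned that the empty p orbital on boron could accept the lone pair of N7 as the chain bent. The forecaster thought the para acetyl group should make boron more acidic and ease the approach of N7. It expected the cyano group to stabilise C5 as carbanionic character developed. The forecaster concluded that the barrier should stay below that of shifts of groups lacking an empty orbital. It reasoned that the new boron-nitrogen bond should favour the product. It expected the loss of the cyano triple bond and the boron-carbon bond to pay against that. The forecaster concluded that these effects should nearly cancel, with the ketenimine slightly above the nitrile.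

How high is the climb? Energies are given in electronic energy at ωB97M-V/def2-TZVP//B3LYP-D3(BJ)/def2-SVP in the gas phase and a barrier is counted from the reactant at its lowest located minimum, unless something else is named. The bare electronic energy comes out as a barrier of 26.3 kcal/mol at ωB97M-V/def2-TZVP//B3LYP-D3(BJ)/def2-SVP in the gas phase, in electronic energy, above the reactant at its lowest located minimum. The blind forecast of 23.0 kcal/mol for the barrier in electronic energy above the reactant at its lowest located minimum at ωB97M-V/def2-TZVP//B3LYP-D3(BJ)/def2-SVP in the gas phase proved 3.3 kcal/mol too low.

Zero-point energy is the vibrational energy that every molecule retains at absolute zero. With that term the step stands at a barrier of 25.7 kcal/mol at ωB97M-V/def2-TZVP//B3LYP-D3(BJ)/def2-SVP in the gas phase, in electronic energy with zero-point energy, above the reactant at its lowest located minimum. Enthalpy comes next, with a barrier of 25.1 kcal/mol at ωB97M-V/def2-TZVP//B3LYP-D3(BJ)/def2-SVP in the gas phase, in enthalpy, above the reactant at its lowest located minimum. The harmonic treatment gives a barrier of 27.4 kcal/mol at ωB97M-V/def2-TZVP//B3LYP-D3(BJ)/def2-SVP in the gas phase, in free energy (harmonic, 1 atm), above the reactant at its lowest located minimum. Its other standard state gives a barrier of 27.4 kcal/mol at ωB97M-V/def2-TZVP//B3LYP-D3(BJ)/def2-SVP in the gas phase, in free energy (harmonic, 1 M), above the reactant at its lowest located minimum. Treating the low modes separately leads to a barrier of 26.7 kcal/mol at ωB97M-V/def2-TZVP//B3LYP-D3(BJ)/def2-SVP in the gas phase, in free energy (low modes after Grimme, 1 atm), above the reactant at its lowest located minimum. The other standard state then has a barrier of 26.7 kcal/mol at ωB97M-V/def2-TZVP//B3LYP-D3(BJ)/def2-SVP in the gas phase, in free energy (low modes after Grimme, 1 M), above the reactant at its lowest located minimum.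

Now keep the geometries and swap the method: on the geometries optimised at B3LYP-D3(BJ)/def2-SVP, the saddle point's and those of the minima on both sides, the barrier in electronic energy above the reactant at its lowest located minimum in the gas phase comes to 26.7 kcal/mol at B3LYP-D3(BJ)/def2-SVP, 28.4 kcal/mol at B3LYP-D3(BJ)/def2-TZVP, 23.3 kcal/mol at PBE0-D3(BJ)/def2-SVP and 26.3 kcal/mol at ωB97M-V/def2-TZVP. Taken one at a time against the level of the geometries, in electronic energy in the gas phase, the change from B3LYP-D3(BJ)/def2-SVP to B3LYP-D3(BJ)/def2-TZVP//B3LYP-D3(BJ)/def2-SVP raises the barrier, counted from the reactant at its lowest located minimum, by 1.7 kcal/mol. For the other functional, in electronic energy in the gas phase, the change from B3LYP-D3(BJ)/def2-SVP to PBE0-D3(BJ)/def2-SVP//B3LYP-D3(BJ)/def2-SVP lowers the barrier, counted from the reactant at its lowest located minimum, by 3.4 kcal/mol.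

Continuum models of solvent come last. At B3LYP-D3(BJ)/def2-SVP, in electronic energy, a conductor-like polarizable continuum model of acetonitrile in place of the gas phase raises the barrier, counted from the reactant at its lowest located minimum, by 2.4 kcal/mol, and at B3LYP-D3(BJ)/def2-SVP, in electronic energy, the SMD (solvation model based on density) continuum model of acetonitrile in place of the gas phase raises the barrier, counted from the reactant at its lowest located minimum, by 2.5 kcal/mol. Then at B3LYP-D3(BJ)/def2-SVP, in electronic energy, a conductor-like polarizable continuum model of toluene in place of the gas phase raises the barrier, counted from the reactant at its lowest located minimum, by 1.3 kcal/mol, and at B3LYP-D3(BJ)/def2-SVP, in electronic energy, the SMD (solvation model based on density) continuum model of toluene in place of the gas phase moves the barrier, counted from the reactant at its lowest located minimum, by 1.0 kcal/mol: the two values count as about the same.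

Where does the step lead? The path has a -8.1 kcal/mol reaction energy at B3LYP-D3(BJ)/def2-SVP in the gas phase, in electronic energy, between the minima at the two ends of the path. It also has a -0.9 kcal/mol reaction energy at ωB97M-V/def2-TZVP//B3LYP-D3(BJ)/def2-SVP in the gas phase, in electronic energy, between the minima at the two ends of the path. The step shows a -0.6 kcal/mol reaction energy at ωB97M-V/def2-TZVP//B3LYP-D3(BJ)/def2-SVP in the gas phase, in electronic energy, between the reactant and the product, each at its lowest located minimum. The blind forecast of 2.0 kcal/mol for the reaction energy in electronic energy between the reactant and the product, each at its lowest located minimum at ωB97M-V/def2-TZVP//B3LYP-D3(BJ)/def2-SVP in the gas phase proved 2.6 kcal/mol too high.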